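Set two members side by side: the difluoromethyl member, `C[C:3](C)=[N+:2](C(F)F)[B-:8](F)(F)[CH2:1][CH:9]=[CH2:6]>>C[C:3](C)([CH2:6][CH:9]=[CH2:1])[N:2](C(F)F)[B:8](F)F`, and the ethyl member, `CC[N+:2]([B-:8](F)(F)[CH2:1][CH:9]=[CH2:6])=[C:3](C)C>>CC[N:2]([B:8](F)F)[C:3](C)(C)[CH2:6][CH:9]=[CH2:1]`. What do the two drawings have in common? In both, B8 carries two fluorine atoms and a chain of three carbons, C1, C9 and C6, with a double bond at its free end, between C9 and C6. B8 is also bound to N2, and N2 is double-bonded to C3, a carbon with two methyl groups. N2 has a formal positive charge and B8 a formal negative one.

Which bonds change? C6-C3 forms and C1-B8 breaks. C9-C1 rises to a double bond, C6-C9 drops to a single bond, and N2-C3 drops to a single bond. The reacting atoms C3, N2, B8, C1, C9 and C6 make a ring of six atoms at the transition state. In the product, `[CH2:1]=[CH:9][CH2:6][C:3](C)(C)[N:2]([B:8](F)F)C(F)F` for the difluoromethyl member, C3 holds the chain through C6, the double bond stands between C1 and C9, and N2 and B8 carry no formal charge.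

What differs between the members? The same change is drawn for three further molecules: the cyclopropyl member `[CH2:6]=[CH:9][CH2:1][B-:8](F)(F)[N+:2](=[C:3](C)C)C1CC1`, the cyanomethyl member `[CH2:6]=[CH:9][CH2:1][B-:8](F)(F)[N+:2](CC#N)=[C:3](C)C` and the methyl member `[CH2:6]=[CH:9][CH2:1][B-:8](F)(F)[N+:2](C)=[C:3](C)C`. The one place that varies is the group on N2. It is bound directly to a reacting atom and stands outside the ring of six atoms. The methyl, ethyl and cyclopropyl groups hold carbon and hydrogen alone, while the difluoromethyl and cyanomethyl groups bring in fluorine and nitrogen. Read by the carbon bound to N2, the ethyl and cyanomethyl members both place a methylene there, capped by a methyl group in one and a cyano group in the other. The cyclopropyl member has a carbon of a ring of three there, and the difluoromethyl member a carbon with two fluorine atoms. Three questions stay open: how high each barrier is, which other quantity changes along with it, and what the saddle point itself looks like.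

How high is the climb in each member? The level is ωB97M-V/def2-TZVP//B3LYP-D3(BJ)/def2-SVP in the gas phase, the energies are given in electronic energy and a barrier is counted from the reactant at its lowest located minimum, unless something else is named. Each member's transition state is a boat; the chair paths are not compared here. In the calculation, in rising order of the barrier in electronic energy above the reactant at its lowest located minimum at ωB97M-V/def2-TZVP//B3LYP-D3(BJ)/def2-SVP in the gas phase: the difluoromethyl member, 18.3 kcal/mol; the cyanomethyl member, 20.4 kcal/mol, and the cyclopropyl member, 21.3 kcal/mol, about the same; the methyl member, 22.8 kcal/mol; the ethyl member, 26.1 kcal/mol. The group spreads over a range of 7.8 kcal/mol between the lowest and the highest value of the barrier in electronic energy above the reactant at its lowest located minimum at ωB97M-V/def2-TZVP//B3LYP-D3(BJ)/def2-SVP in the gas phase in the series.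

What does the whole reaction come to, from reactant to product? Computed over all five, in rising order of the reaction energy in electronic energy between the reactant and the product, each at its lowest located minimum at ωB97M-V/def2-TZVP//B3LYP-D3(BJ)/def2-SVP in the gas phase: the difluoromethyl member, -22.0 kcal/mol; the cyanomethyl member, -18.0 kcal/mol; the cyclopropyl member, -16.7 kcal/mol; the methyl member, -14.6 kcal/mol, and the ethyl member, -13.6 kcal/mol, about the same. Does the reaction energy go along with the barrier here?

Among the five members, in every pair that differs in both, the lower barrier in electronic energy above the reactant at its lowest located minimum at ωB97M-V/def2-TZVP//B3LYP-D3(BJ)/def2-SVP in the gas phase goes with the lower reaction energy between the reactant and the product, each at its lowest located minimum; in one further pair the barrier differs though the reaction energy does not.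

Now the geometry of the saddle point. The optimised structures have lengths of 2.12 Å for C6-C3 and 1.86 Å for C1-B8 at the transition state of the difluoromethyl member, next to lengths of 2.10 Å for C6-C3 and 1.89 Å for C1-B8 at the transition state of the cyanomethyl member. The other three members show lengths of 2.13 Å for C6-C3 and 1.93 Å for C1-B8 at the transition state of the cyclopropyl member, lengths of 2.14 Å for C6-C3 and 1.96 Å for C1-B8 at the transition state of the methyl member and lengths of 2.17 Å for C6-C3 and 2.00 Å for C1-B8 at the transition state of the ethyl member. Does the C1-B8 distance at the transition state go along with the barrier?

Among the five members, in every pair that differs in both, the lower barrier in electronic energy above the reactant at its lowest located minimum at ωB97M-V/def2-TZVP//B3LYP-D3(BJ)/def2-SVP in the gas phase goes with the shorter C1-B8 distance at the transition state; in two further pairs the barrier differs though that distance does not.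

Bond orders are Wiberg bond orders in the IAO basis, at B3LYP-D3(BJ)/def2-SVP. How far has each of the two bonds come at the saddle point? The transition state is central in all five members. Take the plain methyl group on N2: C6-C3 has covered 44% of the way to its product bond order at the transition state of the methyl member, and C1-B8 has covered 45% of the way to its product bond order. C1-B8 and C6-C3 are about equally far along at the transition state of the methyl member. With the ring of three on N2, C6-C3 has covered 45% of the way to its product bond order at the transition state of the cyclopropyl member, and C1-B8 has covered 45% of the way to its product bond order. At the transition state of the cyclopropyl member, C6-C3 and C1-B8 are about equally far along. With two fluorine atoms on the carbon at N2, C6-C3 has covered 45% of the way to its product bond order at the transition state of the difluoromethyl member, and C1-B8 has covered 37% of the way to its product bond order. With the cyano group on the methylene, C6-C3 has covered 47% of the way to its product bond order at the transition state of the cyanomethyl member, and C1-B8 has covered 40% of the way to its product bond order. With the methyl group on that methylene, C6-C3 has covered 42% of the way to its product bond order at the transition state of the ethyl member, and C1-B8 has covered 48% of the way to its product bond order.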